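A methyl group sits on each end of the carbon-nitrogen double bond of one partner, and an amino group and an imino group share the single carbon of the other: `C/[N:7]=[CH:6]/C.[H]/N=[CH:4]/[NH2:1]>>[H]/N=[CH:4]/[CH:6](C)[N:7](C)[NH2:1]`. The class of this step gathers steps that start from two molecules, drawn from a public data set and recomputed alike, in each of which, as here, a carbon-carbon bond forms, a nitrogen-nitrogen bond forms, a carbon-nitrogen bond breaks and a carbon-nitrogen double bond becomes a single bond. Membership goes by the changing bonds and by which of them share an atom, not by what else the molecules bear; the largest member has 10 non-hydrogen atoms. The imine `C/[CH:6]=[N:7]/C` has C6 bearing one hydrogen and a methyl group, doubly bonded to N7, which carries the second methyl group. The partner `[H]/N=[CH:4]/[NH2:1]` is formamidine: C4 bears one hydrogen, a double bond to the imino nitrogen and a single bond to N1, the nitrogen of the amino group. Two bonds form, C6-C4 and N7-N1, and one breaks, N1-C4. C6-N7 drops to a single bond. At the saddle point the reacting atoms form a ring of four atoms, with C4, C6, N7 and N1 in that sequence round it. The product `[H]/N=[CH:4]/[CH:6](C)[N:7](C)[NH2:1]` is new in its carbon-carbon and nitrogen-nitrogen links: C4, with its hydrogen and the imino group, now stands on C6; C6 holds its hydrogen and methyl group beside the single bond to N7; N7 bears its methyl group and the amino group of N1. On geometries from B3LYP-D3(BJ)/def2-SVP throughout: electronic energies in the gas phase, with barriers from the separated molecules. +4.9 kcal/mol: by so much this step's barrier moves from B3LYP-D3(BJ)/def2-SVP, 78.9 kcal/mol, to ωB97M-V/def2-TZVP, 83.8 kcal/mol. The class's own record, 44 steps computed alike: a median move of +6.7 kcal/mol, eight of ten from +4.8 kcal/mol to +9.7 kcal/mol: this step lies inside that span. Take the barrier at B3LYP-D3(BJ)/def2-SVP of a next step computed alike and add the median of its class; the barrier at ωB97M-V/def2-TZVP should lie within 3.0 kcal/mol of that: of the steps counted, eight of ten or more bear that out. Taken as it is, this step's barrier at B3LYP-D3(BJ)/def2-SVP misses the one at ωB97M-V/def2-TZVP by 4.9 kcal/mol; the sum with the median, 85.6 kcal/mol, is 1.8 kcal/mol off, within the allowance. The 44 steps counted include this step.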